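`O=[C:5]([CH:2]=[N+:9]=[N-:8])[CH2:4]C1OCCO1>>[N:8]#[N:9].O=[C:5]=[CH:2][CH2:4]C1OCCO1`

`O=[C:5]([CH:2]=[N+:9]=[N-:8])[CH2:4]c1ccco1>>[N:8]#[N:9].O=[C:5]=[CH:2][CH2:4]c1ccco1`

The two reactions shown share their class: either one, taken from left to right as drawn, is a Wolff rearrangement.

Same in both reactions: the left-hand side is one molecule, a diazo ketone, with the carbonyl carbon C5 bonded to the diazo carbon C2 and to the methylene carbon C4, and with C2 carrying the chain N9-N8. The right-hand side is two molecules: dinitrogen, made of N8 and N9, and a ketene with the chain C5-C2-C4. Bond changes, told once for both: C4-C2 forms, a bond the left-hand side lacks. C4-C5 breaks, and C2-N9 breaks. C5-C2 rises to a double bond, and N9-N8, drawn double on the left-hand side, is a triple bond on the right-hand side. What differs is the group on C4. In the 1,3-dioxolan-2-yl member it is a saturated five-membered ring with two oxygens, bonded to C4 through the ring carbon between those oxygens. In the 2-furyl member it is a furan ring, bonded to C4 through the ring carbon next to the ring oxygen. On the left-hand side and on the right-hand side alike, the group sits on C4, itself an atom whose bonds change.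

Right-hand side less left-hand side, taken between the separate, relaxed molecules of the two sides: that is either member's reaction energy; the same structures, those optimised in the gas phase, are used in both media; what is compared throughout is the electronic reaction energy at B3LYP-D3(BJ)/def2-SVP; a difference of 1.0 kcal/mol or less is too close to call; above that, the lower reaction energy is the more negative or less positive one.

In the gas phase the reaction energy of the 1,3-dioxolan-2-yl member is -23.7 kcal/mol and that of the 2-furyl member -20.6 kcal/mol; the difference comes to 3.1 kcal/mol, and the lower value belongs to the 1,3-dioxolan-2-yl member.

The 1,3-dioxolan-2-yl member's reaction energy in a conductor-like polarizable continuum model of acetonitrile amounts to -20.9 kcal/mol, the 2-furyl member's to -18.7 kcal/mol, so that the 1,3-dioxolan-2-yl member lies 2.2 kcal/mol lower.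

Run the 2-furyl member's reaction forwards and the 1,3-dioxolan-2-yl member's backwards, on paper: the energy of that exchange is the 2-furyl member's reaction energy less the 1,3-dioxolan-2-yl member's.

The step from the gas phase to the conductor-like model of acetonitrile changes the reaction energy of the 1,3-dioxolan-2-yl member by +2.8 kcal/mol and that of the 2-furyl member by +1.9 kcal/mol; that takes the difference from +3.1 kcal/mol to +2.2 kcal/mol: a change of 0.9 kcal/mol.

The count for this class covers 135 pairs built from 108 reactions: this change of medium shifts a reaction energy by 2.5 kcal/mol and the difference within a pair by 0.6 kcal/mol, median sizes; in eight pairs out of ten the difference changes by at most 1.0 kcal/mol; for the 63 pairs that can be ranked in the gas phase, the ranking in the conductor-like model of acetonitrile is the same in 50, reversed in none and too close to call in 13; that count includes this pair.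

On a further pair from this class, the difference in the conductor-like model of acetonitrile can be put equal to the one in the gas phase, a rule that is off by 1.0 kcal/mol or less eight times out of ten; the lower member stays the lower in 50 of 63 pairs that can be ranked; for a single reaction energy the median shift is 2.5 kcal/mol, two times the difference's 0.6 kcal/mol or more; agreement between the two settings is counted; the accuracy of the continuum model is a separate matter.

Carried over unchanged, this pair's difference would be off by 0.9 kcal/mol, within the 1.0 kcal/mol allowed; the 1,3-dioxolan-2-yl member stays the lower member, in the gas phase and in the conductor-like model of acetonitrile.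

How often such an estimate holds was counted on some computed cases of the class; for further cases it may hold less often.

With the geometries unchanged, a better level, ωB97M-V/def2-TZVP, gives gas-phase reaction energies of -35.3 kcal/mol for the 1,3-dioxolan-2-yl member and -32.2 kcal/mol for the 2-furyl member.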